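Two bonds have to be made in `[N-:3]=[N+:6]=[O:9].C[C:4]#[C:1]c1ccco1>>C[c:4]1[n:3][n:6][o:9][c:1]1-c1ccco1`: O9-C1 forms between the oxygen end of nitrous oxide and one alkyne carbon, and N3-C4 forms between its nitrogen end and the other alkyne carbon. No bond breaks outright in the drawing: O9-N6 drops to a single bond, and C1-C4 goes from a triple bond to a bond inside a ring. Nitrous oxide is a chain of three atoms, N3, N6 and O9, joined by two double bonds, with a formal negative charge on the terminal N3 and a formal positive charge on the central N6. O9 carries no formal charge. The other reactant is an alkyne with a substituent on each end. A methyl group sits on C4. C1 carries a furan ring, attached through the ring carbon next to the furan oxygen. Furan is a ring of five atoms, four carbons and one oxygen. In the product, the former alkyne carbons belong to a new ring of five atoms, closed by the two new bonds, with N3, N6 and O9 as its other members.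

The numbers of 39 reactions of our own computing, each, as drawn, a 1,3-dipolar cycloaddition of nitrous oxide to an alkyne, stand together on a card (a summary in numbers, counted over reactions of one class) of this reaction's class; they all pair nitrous oxide with a disubstituted alkyne. Measured from the separated molecules, every barrier here is an electronic energy at ωB97M-V/def2-TZVP//B3LYP-D3(BJ)/def2-SVP in the gas phase. The card's barriers: median 29.0 kcal/mol; eight in ten from 27.3 kcal/mol to 30.2 kcal/mol. Estimating each member by the median of all the others gives a mean absolute error of 1.0 kcal/mol, and 95% of the members come out within two kcal/mol. The other members' median gives this reaction 28.9 kcal/mol. Calculated, this reaction's barrier is 30.5 kcal/mol. That lies over the upper end of the span of the card's middle eight tenths. The estimate missed by 1.6 kcal/mol, too low; that is larger than the card's mean error of 1.0 kcal/mol. At the saddle point, O9-C1: between 2.12 Å and 2.22 Å in eight of ten of the card's reactions, 2.18 Å by the card's estimate, 2.26 Å in the calculation; N3-C4: between 1.98 Å and 2.07 Å in eight of ten of the card's reactions, 2.04 Å by the card's estimate, 1.97 Å in the calculation.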